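The ring of atoms in which the bonds change belongs to the step `C[Se@@:4](=[O:2])[CH2:8][CH2:1]C(F)(F)C(F)(F)F>>C[Se:4][OH:2].FC(F)(F)C(F)(F)[CH:1]=[CH2:8]`. The step drawn here, read from left to right, is a selenoxide syn elimination. The left side holds one molecule, `C[Se@@:4](=[O:2])[CH2:8][CH2:1]C(F)(F)C(F)(F)F`, and the right side holds two, `C[Se:4][OH:2]` and `[CH2:8]=[CH:1]C(F)(F)C(F)(F)F`. In the selenoxide, the selenium atom Se4 bears a methyl group and is drawn as a stereocentre, with the oxygen O2 doubly bonded to it. A two-carbon chain leads away from Se4: C8 is the methylene carbon bonded to selenium, and C1 is the next methylene carbon along. C1 carries the pentafluoroethyl group, made up of a difluoromethylene unit bonded to C1 and a terminal trifluoromethyl group. H1 is one of the two hydrogens on C1. Five atoms make up the ring: Se4, O2, H1, C1 and C8. One bond is new on the product side, H1-O2, and two are gone, H1-C1 and C8-Se4. C1-C8 rises to a double bond and Se4-O2 drops to a single bond. The selenium-containing product is a selenenic acid, with O2 as its hydroxyl oxygen and Se4 drawn as no stereocentre. The other product is a terminal alkene: C8 is its methylene end, and C1 bears one hydrogen and the pentafluoroethyl group. The geometries, the harmonic frequencies and the energies all come from one level, B3LYP-D3(BJ)/def2-SVP in the gas phase; a reaction energy here is the product side's energy less the reactant side's, taken between the separate, relaxed molecules of the two sides; throughout this class one molecule becomes two; each species counts as an ideal gas at 1 atm, 298.15 K. For this step the calculation gives a reaction energy of 5.2 kcal/mol in electronic energy and of -9.6 kcal/mol in free energy: its correction is -14.8 kcal/mol. -13.1 kcal/mol is the entropy term by itself: splitting one molecule into two trades vibration for translation and rotation; the rest of the correction, -1.7 kcal/mol, is zero-point energy and thermal enthalpy. Class aside, over 8,144 computed steps in which one molecule becomes two, none larger than 24 non-hydrogen atoms, the median of the corrections is -15.1 kcal/mol and four in five fall between -17.1 kcal/mol and -13.3 kcal/mol; where no class is known, take 15.1 kcal/mol off the electronic reaction energy and keep a margin of 2.0 kcal/mol. That margin comes from the steps counted, most of which lose a small molecule, and does not hold for every class: many steps that split a molecule take off about 18 kcal/mol. Narrowed to this class (106 counted steps) the median correction is -15.1 kcal/mol and four in five fall between -16.4 kcal/mol and -14.1 kcal/mol; this step's own correction lies inside that range. On a further step of the class the estimate of the reaction energy in free energy is its electronic reaction energy less 15.1 kcal/mol, give or take 1.3 kcal/mol, that range's farthest reach from its median; the two margins come from how far the corrections scatter; the error of the level itself is in neither. The coarser rule, worked on this step, gives -9.9 kcal/mol where the calculation has -9.6 kcal/mol: 0.3 kcal/mol apart, inside the coarser rule's margin of 2.0 kcal/mol. The class's rule on this step: 5.2 kcal/mol less 15.1 kcal/mol gives -9.9 kcal/mol, 0.3 kcal/mol from the computed -9.6 kcal/mol, inside the class's margin of 1.3 kcal/mol; of the two rules neither lands nearer.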